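The groups around the rhodium open this case, and the drawing holds them all: `[RhH:1]<-1(<-[C-]#[O+])(<-[C-:4]#[O+])(<-[CH2:5]=[CH:3]1[C@]1(O)CC[C@@]2([C@](C)([C@@H]1C)CC[C@H]2C)C)<-[P](C(C)C)(C(C)C)C(C)C>>[Rh:1](<-[C-]#[O+])(<-[P](C(C)C)(C(C)C)C(C)C)([C@@H:3]([C@@]1(CC[C@@]2(C)[C@H](C)CC[C@]2([C@@H]1C)C)O)[CH3:5])<-[C-:4]#[O+]`. At the start Rh1 carries triisopropylphosphine and two carbon monoxide ligands. The remaining places hold the hydride H1 and a vinyl group, C3 and C5, held side-on through both carbons. The inner carbon C3 joins a ring carbon bearing a hydroxyl group, and that ring belongs to a fused pair of carbon rings with methyl groups on it. Both energies and geometries were produced by OrbMol v2 (a neural network potential). By the drawing, C5-H1 forms, and Rh1-H1 and Rh1-C5 break. The step is a hydride shift from rhodium to the end carbon of a bound alkene. In the drawn end, C3 carries Rh1, C5 and the hydroxyl-bearing ring carbon, and the fused rings pass through the step unchanged.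

The drawing leaves several matters open. How does the alkene lie relative to the hydride before the shift begins? At the start the alkene lies across the line from Rh1 to H1, so its turn is part of the climb. How many ligand arrangements enter the calculation? One arrangement of the ligands was computed. How far has H1 left the metal when the saddle point is reached? Rh1-H1 is 1.56 Å in the starting form and 1.61 Å at the top of the barrier. How do the alkene carbons hold the metal there? At the top of the barrier Rh1-C5 is 2.21 Å. At the top of the barrier Rh1-C3 reads 2.15 Å. The angle C3-Rh1-H1 measures 75° at the top of the barrier. What happens to the carbon monoxide at C4 along the way? In the starting form Rh1-C4 is 1.96 Å, at the top of the barrier 1.94 Å. What becomes of the alkene bond across the step? In the starting form C3-C5 is 1.40 Å, at the top of the barrier 1.44 Å, in the final form 1.54 Å. Where does H1 arrive on C5? C5-H1 moves from 1.60 Å at the top of the barrier to 1.10 Å in the final form.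

The energies come last. OrbMol v2 imitates ωB97M-V/def2-TZVPD; a small network taught at this level on like steps corrected its electronic energies. The electronic energies contain no zero-point energy, while a hydrogen moves in this step. The measure is gas-phase electronic energy, from the first minimum. The hydrogen transfer requires a climb of 17.9 kcal/mol to the saddle point. The barrier is that of a single starting conformer. The end lies 5.7 kcal/mol above the start.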